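What sits on the reacting atoms can be read straight off the drawn reaction, `COc1ccc(/[CH:9]=[CH:1]\[CH2:2][N:4]=[N+:3]=[N-:8])cc1>>COc1ccc([C@@H:9]([CH:1]=[CH2:2])[N:8]=[N+:3]=[N-:4])cc1`. In the reactant, C9 carries a hydrogen and an aryl ring, and that ring bears a methoxy group para to C9. C9 is joined by a double bond to C1, which carries a hydrogen of its own. C1 is bonded to the methylene carbon C2, and C2 holds the azide group through N4, with the nitrogen chain running on through N3 to the terminal N8. Besides their neighbours in the chain, C1 and C2 bear hydrogen alone. As drawn, from left to right, this step is a [3,3]-sigmatropic shift of an allylic azide (Winstein rearrangement).

The reactant therefore presents a carbon chain C9, C1, C2 and a nitrogen chain N4, N3, N8, linked at one point by N4-C2, and its two free ends are C9 and N8. In this step N8-C9 forms, a new bond between those two ends, and N4-C2 breaks. The azide group thus changes its carbon: it is lost from the methylene carbon C2 and appears on C9, now attached through N8. C2-C1 rises to a double bond and C1-C9 drops to a single bond, so the alkene of the product lies between C1 and C2, with C2 as a methylene end. C1 stays bonded to C2 and to C9, and N3 stays bonded to N4 and to N8, in the product as in the reactant.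

Each structure draws the azide group with two nitrogen-nitrogen double bonds and a positive formal charge on N3. The negative formal charge stands on N8 in the reactant and on N4 in the product. In the product, C9 carries the aryl ring, a hydrogen, N8 and the vinyl group, and it is drawn as a stereocentre. The aryl ring and its methoxy group stay on C9 throughout the step.

The drawn structures fix which atoms are bonded on each side, and they leave open what bond orders N8-C9 and N4-C2 have at the saddle point between them. The path followed from that saddle point runs down to the reactant at one end and to the product at the other.

A bond's progress is the share made of its change in Wiberg bond order from end to end of the path; the energies, electronic, in the gas phase, at B3LYP-D3(BJ)/def2-SVP, count from the minimum at the reactant end of the path. The barrier comes to 25.0 kcal/mol, the reaction energy to +3.1 kcal/mol. The saddle point in numbers: N8-C9 2.19 Å (bond order 0.30) and N4-C2 2.21 Å (bond order 0.30). There the two forming and breaking bonds have come 51% of their way on the mean; in its class, 72 steps computed alike, the median is 52% and eight of ten lie between 49% and 54%: this step lies inside that span. These steps split at their median reaction energy, +3.5 kcal/mol: the less uphill half has its saddle points at a median of 50%, the other half at 54%: in this class the bonds have come less far at the saddle points of the less uphill steps; this step is of the less uphill half. Beside two other classes computed alike, from the most downhill on, each with its median reaction energy and the median of how far the bonds have come at its saddle points: 131 steps of the kind a 1,3-dipolar cycloaddition of an azomethine ylide to an alkyne: -67.7 kcal/mol, 20%; 210 steps of the kind an electrocyclic ring opening of a cyclobutene: -9.5 kcal/mol, 45%; this step's own class, 72 steps: +3.5 kcal/mol, 52%. Of every 100 steps of this step's class 0 have the bond in N8-C9's place further along at the saddle point, 90 the one in N4-C2's place, and in 10 the two are level or no call can be made; in this step N4-C2 is the further along. In this step's class the bonds have come within 3 points of the class's median in eight of ten or more of the steps: so much to allow for on a next step of the class; less far the less uphill that next step is.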